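I read the drawing. `c1coc(/[CH:7]=[CH:1]/[CH:5]=[CH2:4])c1.NC(=O)[CH:2]=[CH2:8]>>NC(=O)[C@H:2]1[CH2:4][CH:5]=[CH:1][C@@H:7](c2ccco2)[CH2:8]1` C7 carries the furan ring and C2 carries the carbamoyl group. C4 and C8 are methylene ends. The new bonds are C4-C2 and C7-C8, and they close a ring of six atoms. C5-C1 rises to a double bond. C4-C5 drops to a single bond, C1-C7 drops to a single bond, and C2-C8 drops to a single bond. As drawn, from left to right, this step is a Diels-Alder reaction. The transition state is endo, with the carbonyl of the carbamoyl group s-cis to the reacting C2-C8 double bond.

What is open? How high is the saddle point of this step? Is "the barrier" one number or several? What happens to it when I change the kind of energy, and what happens when I change the zero?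

I fix my ground. Energies are given in electronic energy at ωB97M-V/def2-TZVP//B3LYP-D3(BJ)/def2-SVP in the gas phase and a barrier is counted from the separated molecules, unless something else is named. The calculation gives a barrier that comes to 18.7 kcal/mol above the separated molecules, in electronic energy at ωB97M-V/def2-TZVP//B3LYP-D3(BJ)/def2-SVP in the gas phase. I commit to that as my reference.

Now I put in the zero-point energy, and I write down a barrier that comes to 20.5 kcal/mol above the separated molecules, in electronic energy with zero-point energy at ωB97M-V/def2-TZVP//B3LYP-D3(BJ)/def2-SVP in the gas phase. Enthalpy comes next, with a barrier that comes to 19.7 kcal/mol above the separated molecules, in enthalpy at ωB97M-V/def2-TZVP//B3LYP-D3(BJ)/def2-SVP in the gas phase. The enthalpy of activation is the enthalpy difference between the transition state and the starting point of the count, with the thermal terms of vibration, rotation and translation included on top of the electronic energy. I move on to free energy and note a barrier that comes to 33.8 kcal/mol above the separated molecules, in free energy (harmonic, 1 atm) at ωB97M-V/def2-TZVP//B3LYP-D3(BJ)/def2-SVP in the gas phase. The low modes are next, and treating them after Grimme gives a barrier that comes to 34.6 kcal/mol above the separated molecules, in free energy (low modes after Grimme, 1 atm) at ωB97M-V/def2-TZVP//B3LYP-D3(BJ)/def2-SVP in the gas phase. I change the standard state now. The harmonic treatment gives a barrier that comes to 31.9 kcal/mol above the separated molecules, in free energy (harmonic, 1 M) at ωB97M-V/def2-TZVP//B3LYP-D3(BJ)/def2-SVP in the gas phase. The treatment after Grimme gives a barrier that comes to 32.7 kcal/mol above the separated molecules, in free energy (low modes after Grimme, 1 M) at ωB97M-V/def2-TZVP//B3LYP-D3(BJ)/def2-SVP in the gas phase.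

Up to here I counted from the separated molecules. Now I change the zero. The calculation puts a barrier that comes to 21.3 kcal/mol above the complex of the two partners, in electronic energy at ωB97M-V/def2-TZVP//B3LYP-D3(BJ)/def2-SVP in the gas phase. For free energy I note a barrier that comes to 24.8 kcal/mol above the complex of the two partners, in free energy (harmonic, 1 atm) at ωB97M-V/def2-TZVP//B3LYP-D3(BJ)/def2-SVP in the gas phase. How far apart do the two zeros lie? Counted from the complex of the two partners the barrier in electronic energy at B3LYP-D3(BJ)/def2-SVP in the gas phase is 4.3 kcal/mol higher than counted from the separated molecules. The depth of the complex is no sharp number here: in a double-zeta basis close partners borrow each other's basis functions, and that lowers both the complex and the transition state by a few kcal/mol against the separated molecules.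

Where does the step lead? The step has a reaction energy of -33.3 kcal/mol between the minima at the two ends of the path, in electronic energy at ωB97M-V/def2-TZVP//B3LYP-D3(BJ)/def2-SVP in the gas phase. It also has a reaction energy of -27.7 kcal/mol between the minima at the two ends of the path, in electronic energy at B3LYP-D3(BJ)/def2-SVP in the gas phase.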